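Which bonds have to be made and broken in `Br[C:3]#[N+:6][O-:1].CN(C)[C:5]#[N:7]>>CN(C)[c:5]1[o:1][n:6][c:3](Br)[n:7]1`, and what does the computed barrier of this step say for a further step of its class?

As drawn, from left to right, this step is a 1,3-dipolar cycloaddition of a nitrile oxide to a cyano group.

Two bonds form, C3-N7 and O1-C5, and none breaks. C3-N7 joins the carbon of the nitrile oxide to the nitrogen of the cyano group, and O1-C5 joins the oxygen of the nitrile oxide to the carbon of the cyano group. The nitrile oxide `[O-:1][N+:6]#[C:3]Br` has a bromine on C3, a triple bond from C3 to N6, a formal positive charge on N6 and a formal negative charge on O1. Dimethylcyanamide, `CN(C)[C:5]#[N:7]`, has a dimethylamino group on C5 and a triple bond from C5 to N7. The product `CN(C)[c:5]1[n:7][c:3](Br)[n:6][o:1]1` carries no formal charges, and C3-N6 and N7-C5 are double bonds in its five-membered ring of O1, N6, C3, N7 and C5.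

All barriers rest on electronic energies from B3LYP-D3(BJ)/def2-SVP; a solvent model enters by single points alone, on the geometries optimised in the gas phase; as its zero a barrier has the separated molecules. From the gas phase to a conductor-like polarizable continuum model of acetonitrile this step's barrier goes from 7.5 kcal/mol to 12.0 kcal/mol: the change of medium shifts the barrier by +4.5 kcal/mol. In the class as counted, 66 steps, the shifts centre on a median of +3.7 kcal/mol, with eight of ten inside +2.7 kcal/mol to +5.1 kcal/mol; this step belongs to those counted and lies within that span. When a further step of the class is taken up, the barrier in the conductor-like model of acetonitrile is estimated as the one in the gas phase plus 3.7 kcal/mol; the margin on that is 1.4 kcal/mol, the farthest that the span runs from its median; the margin speaks of the shift alone and leaves open whether the continuum model is right. This step's barrier by the rule is 7.5 kcal/mol plus 3.7 kcal/mol, which is 11.2 kcal/mol, while the conductor-like model of acetonitrile gives 12.0 kcal/mol; the two lie 0.8 kcal/mol apart, inside the margin; the barrier in the gas phase, left as it is, lies 4.5 kcal/mol from the value computed in the conductor-like model of acetonitrile.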